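Two new bonds have to be made in `CS(=O)(=O)[N:9]=[N+:3]=[N-:1].CS[C:5]#[C:4]C>>CS[c:5]1[n:9](S(C)(=O)=O)[n:3][n:1][c:4]1C`, and you can name them straight away: N9-C5 and N1-C4, while no bond is drawn as breaking. Read the partners one at a time. In `CS(=O)(=O)[N:9]=[N+:3]=[N-:1]` the chain runs N9, N3, N1: N1 carries the formal negative charge, N3 carries the formal positive charge, and N9 bears the methanesulfonyl group. In `C[C:4]#[C:5]SC` the triple bond C5-C4 has a methylthio group on C5 and a methyl group on C4. The product is `CS[c:5]1[c:4](C)[n:1][n:3][n:9]1S(C)(=O)=O`, a five-membered ring of three nitrogens and two carbons. Where do the groups end up? The methanesulfonyl group stays on N9, the methylthio group on C5 and the methyl group on C4, with N9 and C5 neighbours in the ring, and N1 and C4 neighbours as well.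

As drawn, from left to right, this step is a 1,3-dipolar cycloaddition of an azide to an alkyne.

So here are your questions. How high is the barrier of this step? When somebody quotes a number for it, from which starting point is it counted? And how far does that number move when you change the method on the same geometries, or add a continuum solvent?

Take them in turn, and fix the convention: unless something else is named, an energy here is an electronic energy at ωB97M-V/def2-TZVP on geometries from B3LYP-D3(BJ)/def2-SVP in the gas phase and a barrier is counted from the separated molecules. For this saddle point the calculation gives an 18.3 kcal/mol barrier in electronic energy above the separated molecules at ωB97M-V/def2-TZVP//B3LYP-D3(BJ)/def2-SVP in the gas phase.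

Where else can the count start? At the minimum that the two partners form on the path, their complex. The same saddle point then carries a 25.9 kcal/mol barrier in electronic energy above the complex of the two partners at ωB97M-V/def2-TZVP//B3LYP-D3(BJ)/def2-SVP in the gas phase.

The distance between the two zeros has a number of its own, taken with the method that made the geometries. Counted from the complex of the two partners the barrier in electronic energy at B3LYP-D3(BJ)/def2-SVP in the gas phase is 11.2 kcal/mol higher than counted from the separated molecules. Keep basis-set superposition in mind: with a double-zeta basis, partners that sit close use each other's basis functions, so the complex and the saddle point both come out a few kcal/mol too low relative to the separated molecules.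

Now hold the structures still and change only the method. What happens to the barrier? Level after level on the same structures (the saddle point and the minima on both sides, from B3LYP-D3(BJ)/def2-SVP), the barrier in electronic energy above the separated molecules in the gas phase reads 9.6 kcal/mol at B3LYP-D3(BJ)/def2-SVP, 15.7 kcal/mol at M06-2X/6-31G(d), 10.3 kcal/mol at PBE0-D3(BJ)/def2-SVP, 19.8 kcal/mol at ωB97X-D/def2-TZVP and 18.3 kcal/mol at ωB97M-V/def2-TZVP.

Take these one by one against the method that made the geometries. Here, in electronic energy in the gas phase, the change from B3LYP-D3(BJ)/def2-SVP to M06-2X/6-31G(d)//B3LYP-D3(BJ)/def2-SVP raises the barrier, counted from the separated molecules, by 6.1 kcal/mol. Next, in electronic energy in the gas phase, the change from B3LYP-D3(BJ)/def2-SVP to ωB97X-D/def2-TZVP//B3LYP-D3(BJ)/def2-SVP raises the barrier, counted from the separated molecules, by 10.2 kcal/mol. And for the third comparison, in electronic energy in the gas phase, the change from B3LYP-D3(BJ)/def2-SVP to PBE0-D3(BJ)/def2-SVP//B3LYP-D3(BJ)/def2-SVP moves the barrier, counted from the separated molecules, by 0.7 kcal/mol: the two values count as about the same.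

Last comes the medium. What does a continuum around the molecules do to the count? You have two solvents and two models to look at. In the calculation, the barrier, counted from the separated molecules, rises by 2.7 kcal/mol on the way from the gas phase into a conductor-like polarizable continuum model of acetonitrile, at B3LYP-D3(BJ)/def2-SVP, in electronic energy, and the barrier, counted from the separated molecules, rises by 1.8 kcal/mol on the way from the gas phase into the SMD (solvation model based on density) continuum model of acetonitrile, at B3LYP-D3(BJ)/def2-SVP, in electronic energy. For the other solvent, the barrier, counted from the separated molecules, rises by 1.5 kcal/mol on the way from the gas phase into a conductor-like polarizable continuum model of toluene, at B3LYP-D3(BJ)/def2-SVP, in electronic energy, and the barrier, counted from the separated molecules, moves by 0.4 kcal/mol on the way from the gas phase into the SMD (solvation model based on density) continuum model of toluene, at B3LYP-D3(BJ)/def2-SVP, in electronic energy: the two values count as about the same.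

Where does the step lead once the ring is closed? The step shows a reaction energy that comes to -54.9 kcal/mol in electronic energy between the minima at the two ends of the path at B3LYP-D3(BJ)/def2-SVP in the gas phase. The calculation finds a reaction energy that comes to -55.9 kcal/mol in electronic energy between the minima at the two ends of the path at ωB97M-V/def2-TZVP//B3LYP-D3(BJ)/def2-SVP in the gas phase.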